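I read a scheme like this the way I read any other: what is sitting on which atom. The step as drawn is `CC[N-:8]/[N+:4](C)=[N:7]/C.COC(=O)[CH:1]=[CH2:3]>>CC[N:8]1[N:4](C)[N:7](C)[CH2:3][C@H:1]1C(=O)OC`. In the left-hand molecule, N8 carries the ethyl group and the formal negative charge, N4 in the middle carries a methyl group and the formal positive charge, and N7 carries the other methyl group. In the alkene, C1 bears the methyl ester group and C3 is the bare methylene end. As drawn, from left to right, this step is a 1,3-dipolar cycloaddition of an azimine to an alkene.

Matching labels across the arrow, two bonds form. N7-C3 joins a methyl-bearing nitrogen to the methylene end, and N8-C1 joins the ethyl-bearing nitrogen to the ester-bearing carbon. C3-C1 drops to a single bond, and N7-N4 drops to a single bond. The drawn product has a ring of five atoms: three nitrogens in a row, N8, N4 and N7, then C3 and C1. The ethyl group stays on N8, the methyl groups stay on N4 and N7, and the ester stays on C1, which is now a stereocentre. The formal charges of the left-hand molecule are gone.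

Now for the path. Unless something else is named, an energy here is an electronic energy at B3LYP-D3(BJ)/def2-SVP in the gas phase, and a barrier is counted from the complex of the two partners. The transition state computed for this step is the exo one. The bond orders are of Wiberg's kind, in the IAO basis. Look at the gaps between N7 and C3 and between N8 and C1: at 2% of the stretch of the path in which the bonds change the electronic energy at B3LYP-D3(BJ)/def2-SVP in the gas phase is 4.9 kcal/mol above the complex of the two partners, with N7-C3 at 2.63 Å (bond order 0.07), N8-C1 at 2.89 Å (0.04).

Where does the transition state lie? The transition state comes at 49% of the stretch of the path in which the bonds change. How far have the bond changes come there? Judged by how far the bond changes have come, the transition state is early. How high is the transition state? The climb comes out as a barrier of 15.4 kcal/mol in electronic energy above the complex of the two partners at B3LYP-D3(BJ)/def2-SVP in the gas phase. Beside it stands a barrier of 17.6 kcal/mol in electronic energy above the complex of the two partners at ωB97M-V/def2-TZVP//B3LYP-D3(BJ)/def2-SVP in the gas phase.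

Which of the two new bonds has come further at that saddle point? N7-C3 is further along than N8-C1 at the transition state. Do N7-C3 and N8-C1 change together or one after the other? Along the path N7-C3 changes before N8-C1. At what point on the path is each of them halfway? N7-C3 is half changed at 49% of the stretch of the path in which the bonds change, and N8-C1 is half changed at 68% of that stretch. How many stages does the path have? The path runs in one stage.

Now N7-C3 and N8-C1 once more: at 74% of the stretch of the path in which the bonds change the electronic energy at B3LYP-D3(BJ)/def2-SVP in the gas phase is 6.3 kcal/mol above the complex of the two partners, with N7-C3 at 1.56 Å (bond order 0.88), N8-C1 at 2.12 Å (0.57).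

At 74% of that stretch the path is not yet at its end: the energy there lies 24.4 kcal/mol above the minimum at the product end of the path. The calculation gives a reaction energy of -18.1 kcal/mol in electronic energy between the minima at the two ends of the path at B3LYP-D3(BJ)/def2-SVP in the gas phase.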